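Start with the drawing, the way I do with any new substrate: `N#C[C:2]#[CH:1].C1CO[BH:9]O1>>N#C[C:2](=[CH2:1])[B:9]1OCCO1`. On the left stands a short alkyne: C2 carries the cyano group, and C1 next to it carries a single hydrogen. C2 and C1 are joined by a triple bond. The other reagent is `[BH:9]1OCCO1`, a five-membered ring with two oxygens in it. The ring boron, B9, has an oxygen on each side and carries H9, its one hydrogen.

Hold the right-hand side against the left and the changes can be counted off. Two bonds form, C2-B9 and C1-H9, and one bond breaks, B9-H9. C2-C1 is drawn triple on the left and double on the right. The cyano group and the ring with its two oxygens come through with the same bonds as drawn. So the boron ring ends up on the carbon that already holds the cyano group, and H9 ends up on the carbon that already holds a hydrogen. C1 is a methylene end with the former H9 as one of its two hydrogens.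

As drawn, from left to right, this step is a hydroboration of an alkyne by a free monomeric borane, boron and hydrogen adding to one side over four centres.

I want two things from the calculation, the height of the climb and the place of its top. For the numbers, the setting, unless another is named: electronic energy, B3LYP-D3(BJ)/def2-SVP, the gas phase, with a barrier measured from the complex of the two partners. For the bonds, the bond orders are of Wiberg's kind, in the IAO basis.

Put a finger on C2 and B9, then on C1 and H9, then on B9 and H9. At 4% of the stretch of the path in which the bonds change, the electronic energy at B3LYP-D3(BJ)/def2-SVP in the gas phase is 21.7 kcal/mol above the complex of the two partners, with C2-B9 at 2.40 Å (bond order 0.11), C1-H9 at 2.16 Å (0.01), B9-H9 at 1.20 Å (0.90).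

Where does the transition state lie? 43% of the stretch of the path in which the bonds change lies before the transition state.

How high is it? The calculation gives a 39.5 kcal/mol barrier at B3LYP-D3(BJ)/def2-SVP in the gas phase, in electronic energy, above the complex of the two partners. Beside that stands a 41.2 kcal/mol barrier at ωB97M-V/def2-TZVP//B3LYP-D3(BJ)/def2-SVP in the gas phase, in electronic energy, above the complex of the two partners.

How far have the three bonds come at that point? Early or late is judged here by the bond orders: on average the three forming and breaking bonds have come 34% of their way at the transition state (early under 40%, late over 60%), which makes it early; the place on the way, in per cent of the stretch, is a second measure. The path has a single stage.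

Back to the drawing: H9 is the atom to follow now, together with C1, B9 and C2. At 99% of the stretch of the path in which the bonds change, the electronic energy at B3LYP-D3(BJ)/def2-SVP in the gas phase is 8.3 kcal/mol below the complex of the two partners, with C2-B9 at 1.53 Å (bond order 0.86), C1-H9 at 1.10 Å (0.91), B9-H9 at 2.08 Å (0.03). From the point at 99% of that stretch the energy has 41.1 kcal/mol yet to fall to the minimum at the product end of the path. The full path has a -49.4 kcal/mol reaction energy at B3LYP-D3(BJ)/def2-SVP in the gas phase, in electronic energy, between the minima at the two ends of the path.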